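What is the barrier of this step, and how does the quoted number depend on the kind of energy and the level of theory?

In `Br/[CH:2]=[CH:3]/[CH:6]=[CH2:7].Fc1ccc(C[CH:9]=[O:1])cc1>>Fc1ccc(C[C@H:9]2[C@H:2](Br)[CH:3]=[CH:6][CH2:7][O:1]2)cc1`, the bromine sits on C2 of the diene, and C7 is its methylene end. C9 is the carbonyl carbon of the aldehyde, and a methylene group joins it to the fluorophenyl ring. The step drawn here, read from left to right, is a hetero-Diels-Alder reaction of a diene with a heterodienophile. C2-C9 and C7-O1 are the new bonds, and a ring of six atoms closes through O1. C3-C6 rises to a double bond, while C2-C3, C6-C7 and C9-O1 each drop to a single bond.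

The forecaster reasoned that the fluorophenyl ring could not conjugate with the carbonyl, so the aldehyde would be only a moderate acceptor. It thought the bromine would do little to raise the diene's donor strength. The forecaster argued that a carbon-oxygen double bond would be a poorer partner than a carbon-carbon one, and that the approach would be costly with no acid on the oxygen. The forecaster reasoned that two pi bonds would go for two sigma bonds, and that losing the strong carbon-oxygen double bond would leave the step less downhill than an all-carbon one.

Now the height of the step. Unless something else is named, barriers are counted from the separated molecules and given in electronic energy, in the gas phase, at ωB97M-V/def2-TZVP//B3LYP-D3(BJ)/def2-SVP. The calculation gives a barrier of 23.7 kcal/mol in electronic energy above the separated molecules at ωB97M-V/def2-TZVP//B3LYP-D3(BJ)/def2-SVP in the gas phase. The blind forecast of 31.0 kcal/mol for the barrier in electronic energy above the separated molecules at ωB97M-V/def2-TZVP//B3LYP-D3(BJ)/def2-SVP in the gas phase proved 7.3 kcal/mol too high.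

Zero-point energy is the first term to enter, and with it the step shows a barrier of 26.0 kcal/mol in electronic energy with zero-point energy above the separated molecules at ωB97M-V/def2-TZVP//B3LYP-D3(BJ)/def2-SVP in the gas phase. The enthalpy of activation is the difference in enthalpy between the saddle point and the separated molecules, each taken as electronic energy plus zero-point and thermal energy and the pressure-volume term. On that scale the step has a barrier of 24.8 kcal/mol in enthalpy above the separated molecules at ωB97M-V/def2-TZVP//B3LYP-D3(BJ)/def2-SVP in the gas phase. Free energy comes next, with a barrier of 40.6 kcal/mol in free energy (harmonic, 1 atm) above the separated molecules at ωB97M-V/def2-TZVP//B3LYP-D3(BJ)/def2-SVP in the gas phase. As a shift, going from electronic energy to free energy (harmonic, 1 atm) at B3LYP-D3(BJ)/def2-SVP in the gas phase raises the barrier, counted from the separated molecules, by 16.9 kcal/mol. The treatment of the low modes brings a barrier of 41.0 kcal/mol in free energy (low modes after Grimme, 1 atm) above the separated molecules at ωB97M-V/def2-TZVP//B3LYP-D3(BJ)/def2-SVP in the gas phase. The other standard state brings a barrier of 38.7 kcal/mol in free energy (harmonic, 1 M) above the separated molecules at ωB97M-V/def2-TZVP//B3LYP-D3(BJ)/def2-SVP in the gas phase and a barrier of 39.1 kcal/mol in free energy (low modes after Grimme, 1 M) above the separated molecules at ωB97M-V/def2-TZVP//B3LYP-D3(BJ)/def2-SVP in the gas phase.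

Now the same geometries at other levels. With the saddle point and the minima on both sides kept as optimised at B3LYP-D3(BJ)/def2-SVP, the barrier in electronic energy above the separated molecules in the gas phase comes to 17.1 kcal/mol at B3LYP-D3(BJ)/def2-SVP, 28.4 kcal/mol at B3LYP/6-31G(d), 22.0 kcal/mol at B3LYP-D3(BJ)/def2-TZVP, 19.6 kcal/mol at M06-2X/6-31G(d) and 23.7 kcal/mol at ωB97M-V/def2-TZVP. Taking the levels one at a time, set against B3LYP-D3(BJ)/def2-SVP, B3LYP/6-31G(d)//B3LYP-D3(BJ)/def2-SVP raises the barrier, counted from the separated molecules, by 11.3 kcal/mol; both barriers are in electronic energy in the gas phase. Next, set against B3LYP-D3(BJ)/def2-SVP, B3LYP-D3(BJ)/def2-TZVP//B3LYP-D3(BJ)/def2-SVP raises the barrier, counted from the separated molecules, by 4.9 kcal/mol; both barriers are in electronic energy in the gas phase. Finally, set against B3LYP-D3(BJ)/def2-SVP, M06-2X/6-31G(d)//B3LYP-D3(BJ)/def2-SVP raises the barrier, counted from the separated molecules, by 2.5 kcal/mol; both barriers are in electronic energy in the gas phase.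

Now where the step leads. The path ends with a -27.5 kcal/mol reaction energy in electronic energy between the minima at the two ends of the path at ωB97M-V/def2-TZVP//B3LYP-D3(BJ)/def2-SVP in the gas phase. The geometry's own level has a -25.4 kcal/mol reaction energy in electronic energy between the minima at the two ends of the path at B3LYP-D3(BJ)/def2-SVP in the gas phase. The separated sides have a -31.2 kcal/mol reaction energy in electronic energy between the separate, relaxed molecules of the two sides at ωB97M-V/def2-TZVP//B3LYP-D3(BJ)/def2-SVP in the gas phase. The blind forecast of -17.0 kcal/mol for the reaction energy in electronic energy between the separate, relaxed molecules of the two sides at ωB97M-V/def2-TZVP//B3LYP-D3(BJ)/def2-SVP in the gas phase proved 14.2 kcal/mol too high.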